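`[O:6]=[CH2:9].C=N[CH:1]([NH2:7])[CH2:3]C`

Study note to self: at the saddle point the reacting atoms form a ring of six atoms, which runs C1, C3, C9, O6, H7, N7 and closes back on C1, and the reaction as drawn is `[O:6]=[CH2:9].C=N[CH:1]([NH2:7])[CH2:3]C>>[H]/[N:7]=[CH:1]/N=C.C[CH2:3][CH2:9][OH:6]`.

A class here gathers steps in which the same bonds change; in this step a carbon-carbon bond forms, a hydrogen-oxygen bond forms, a carbon-carbon bond breaks, a hydrogen-nitrogen bond breaks, a carbon-nitrogen single bond becomes a double bond and a carbon-oxygen double bond becomes a single bond; its fellow members are steps that start from two molecules, from a public data set, recomputed here.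

In the steps of one class the same bonds change and the same ones share an atom; the members have at most 10 non-hydrogen atoms.

One partner is formaldehyde, `[CH2:9]=[O:6]`: C9 is its carbon, with two hydrogens on it, and O6 is its oxygen, double-bonded to C9 and carrying nothing else. The other partner, `C=N[CH:1]([NH2:7])[CH2:3]C`, is an open chain. Its C1 is a saturated carbon with four different neighbours: one hydrogen, the amino nitrogen N7, the methylene carbon C3 of an ethyl group, and a second nitrogen that is double-bonded to a terminal methylene. N7 has two hydrogens, and H7 is one of them. C3 has two hydrogens and the methyl end of the ethyl group.

Now the changes. C3-C1 breaks, and C3 is joined to the formaldehyde carbon: C9-C3 is the new carbon-carbon bond. H7-N7 breaks, and O6-H7 forms. C1-N7 rises to a double bond, and C9-O6 drops to a single bond.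

Two molecules come out: the alcohol `C[CH2:3][CH2:9][OH:6]`, whose new hydroxyl group sits on C9, and the open chain `[H]/[N:7]=[CH:1]/N=C`, whose two carbon-nitrogen double bonds flank the second nitrogen, with C1 and N7 each bearing a hydrogen.

One level throughout, B3LYP-D3(BJ)/def2-SVP, geometries and harmonic frequencies included; 298.15 K, ideal gases at 1 atm each; in this class two molecules meet at the saddle point; each barrier is taken from the separated molecules.

The Gibbs free energy of activation is the electronic barrier plus the changes in zero-point energy and thermal enthalpy, plus the entropy term, which is minus the temperature times the change in entropy.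

The electronic barrier of this step, 61.0 kcal/mol, becomes 70.6 kcal/mol in free energy: the correction amounts to +9.6 kcal/mol.

By itself the entropy term is +10.7 kcal/mol: two molecules that moved freely are one unit at the saddle point, and that motion is now vibration.

Among 92 steps of this class the correction runs from +9.6 kcal/mol to +12.6 kcal/mol in four cases of five, with +11.3 kcal/mol as its median; the step told here lies at the lower end of that range.

For a further step of the class: its electronic barrier plus 11.3 kcal/mol, margin 1.7 kcal/mol: enough in at least four of five counted steps.

For this step the sum is 72.3 kcal/mol, the computed barrier 70.6 kcal/mol: a gap of 1.7 kcal/mol, inside the margin. B3LYP-D3(BJ)/def2-SVP puts this step's electronic barrier too low: on the same geometries ωB97M-V/def2-TZVP gives 71.8 kcal/mol.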